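What can be seen without a calculation? The drawn structures and the bonds that change. What stays hidden is every number: each length, each energy, each charge. The reaction as drawn is `CC(C)/[CH:2]=[S+:4]/[O-:3].C/[CH:5]=[CH:8]\C(F)(F)F>>CC(C)[C@H:2]1[S:4][O:3][C@H:8](C(F)(F)F)[C@@H:5]1C`.

As drawn, from left to right, this step is a 1,3-dipolar cycloaddition of a sulfine (a thiocarbonyl oxide) to an alkene.

Partner A is `CC(C)/[CH:2]=[S+:4]/[O-:3]`, which bears C2, O3 and S4, and partner B is `C/[CH:5]=[CH:8]\C(F)(F)F`, which bears C5 and C8.

What do the drawings fix? C2 carries the isopropyl group and is doubly bonded to S4, which also bears O3. C5 carries a methyl group, C8 carries the trifluoromethyl group, and a double bond joins the two. C2-C5 and O3-C8 are the two bonds that form. C2-S4 drops to a single bond, and C5-C8 drops to a single bond. The product has a ring of five atoms: C2, S4, O3, C8 and C5. Three things remain to be known: how long the new bonds are at the saddle point, where on the path that point lies, and how high the climb is.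

The forecaster reasoned that the trifluoromethyl group on C8 would leave the alkene poor in electrons. It reasoned that the alkyl branch on C2 would make the carbon end of the sulfine the richer terminus, which should then attack C5, but that premise is probably mistaken, as the richer end of a sulfine is usually the oxygen. The forecaster expected C2-C5 to be the shorter of the two forming bonds at the transition state. It mistook O3, the hard end of the sulfine, for a soft long-range partner, and so reasoned that its approach to C8 should trail the carbon contact. The forecaster judged that both forming bonds would still be long relative to the product and that the geometry would sit around the middle of the path. The forecaster reasoned that the barrier should reflect an internal disubstituted alkene and the entropic cost of bringing two molecules together.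

Now to the optimised saddle point. How long are the two new bonds there? The optimised structure has C2-C5 at 2.19 Å at the transition state. The forecast of 2.18 Å for C2-C5 came out 0.01 Å too short, which counts as a hit. At the oxygen end, the same structure has O3-C8 at 2.14 Å. The forecast of 2.45 Å for O3-C8 came out 0.31 Å too long. For scale, the closed ring has C2-C5 at 1.54 Å at the product end of the path and O3-C8 at 1.40 Å.

A length is a distance and says nothing direct about electrons, so the next thing to ask for is a bond order. Bond orders are Wiberg bond orders in the IAO basis and charges are IAO charges, at B3LYP-D3(BJ)/def2-SVP. The two new bonds appear as C2-C5 with a bond order of 0.40 at the transition state and O3-C8 with a bond order of 0.33. And the bonds that the partners brought along? The saddle point shows C2-S4 with a bond order of 1.30, C5-C8 with a bond order of 1.48 and S4-O3 with a bond order of 1.14.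

How far along the road to the product is that? C2-C5 has covered 40% of the way to its product bond order at the transition state, and O3-C8 has covered 33% of the way to its product bond order. On average the two forming bonds stand at 37% of their change in bond order. The path has a single stage. The blind forecast that the transition state would be central does not hold: the saddle point is early.

Has charge crossed between the partners on the way there? In the calculation, partner A has taken up 0.04 e of charge at the transition state, and partner B has given up 0.04 e of charge at the transition state.

What remains is the price of the climb. Barriers are counted from the separated molecules; unless something else is named they are given in free energy (harmonic, 1 M), in the gas phase, at B3LYP-D3(BJ)/def2-TZVP//B3LYP-D3(BJ)/def2-SVP. What does each partner pay to reach its shape at the saddle point? The electronic distortion energy of partner A at B3LYP-D3(BJ)/def2-SVP in the gas phase, 14.4 kcal/mol, is larger than that of partner B, 9.7 kcal/mol. Against that cost stands an electronic interaction energy of -14.7 kcal/mol between the two distorted partners at the transition state at B3LYP-D3(BJ)/def2-SVP in the gas phase. The 14.4 kcal/mol of electronic energy to distort partner A, the 9.7 kcal/mol of electronic energy to distort partner B and the electronic interaction energy of -14.7 kcal/mol between them add up to the barrier of 9.4 kcal/mol in electronic energy above the separated molecules at B3LYP-D3(BJ)/def2-SVP in the gas phase.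

Over the whole step, the calculation has a -6.7 kcal/mol reaction energy in free energy (harmonic, 1 M) between the separate, relaxed molecules of the two sides at B3LYP-D3(BJ)/def2-TZVP//B3LYP-D3(BJ)/def2-SVP in the gas phase. The climb itself comes out as a 33.5 kcal/mol barrier in free energy (harmonic, 1 M) above the separated molecules at B3LYP-D3(BJ)/def2-TZVP//B3LYP-D3(BJ)/def2-SVP in the gas phase. The blind forecast of 29.0 kcal/mol for the barrier in free energy (harmonic, 1 M) above the separated molecules at B3LYP-D3(BJ)/def2-TZVP//B3LYP-D3(BJ)/def2-SVP in the gas phase came out 4.5 kcal/mol too low.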